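`CC(C)C1(C)CC[C:5](=[O+:4][O-:8])CC1`

The bonds at stake are C5-O8, which has to be made, and C5-O4, which has to give up its double bond, in the reaction `CC(C)C1(C)CC[C:5](=[O+:4][O-:8])CC1>>CC(C)C1(C)CC[C:5]2(CC1)[O:4][O:8]2`. As drawn, from left to right, this step is a closure of a carbonyl oxide to a dioxirane. The reactant is built on a six-membered carbocycle. The ring carbon C5 is bonded to two ring methylene groups, carries no hydrogen and holds the exocyclic oxygen O4 through a double bond. O4 bears the formal positive charge and is bonded to the terminal oxygen O8, which bears the formal negative charge and has no other neighbour. Across the ring from C5 stands a quaternary carbon with a methyl group and an isopropyl group, and two methylene groups separate it from C5 on either side. C5-O8 forms and C5-O4 drops to a single bond. The product is a spiro compound with a new three-membered ring of one carbon and two oxygens: C5 now bears two oxygens, and O4 and O8 carry no formal charge. The class here is one where one molecule passes through the saddle point; the barriers stand above the reactant at its lowest located minimum, and B3LYP-D3(BJ)/def2-SVP, gas phase, supplied energies, geometries and harmonic frequencies. No vibration is ever at rest; what all of them keep at absolute zero is the zero-point energy, and its change enters the barrier. This step shows 23.2 kcal/mol as electronic barrier and 22.7 kcal/mol with zero-point energy, hence a correction of -0.5 kcal/mol. Four in five of 32 counted steps of the class show a correction from -1.4 kcal/mol to -0.7 kcal/mol, median -0.9 kcal/mol; this step's correction lies over that range. To estimate a further step of this class, take 0.9 kcal/mol off its electronic barrier and expect to be within 0.5 kcal/mol, as for at least four in five counted steps. For this step the median correction gives 22.3 kcal/mol, the computed barrier 22.7 kcal/mol: a gap of 0.4 kcal/mol, inside the margin; the margin is the longer of that range's two sides from the median, so a step beyond the end nearer the median can still lie inside it.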